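`C[C:5]1=[C:2](Cc2ccccc2)[C:4](=O)[C:3](=[O:6])[N:7]1C`

The bonds that have to be broken are N7-C3 and C3-C4, in the reaction drawn as `C[C:5]1=[C:2](Cc2ccccc2)[C:4](=O)[C:3](=[O:6])[N:7]1C>>C/[C:5]([C:2](Cc1ccccc1)=[C:4]=O)=[N:7]\C.[C-:3]#[O+:6]`. As drawn, from left to right, this step is a loss of carbon monoxide from a pyrrole-2,3-dione to an imidoylketene. The reactant is a five-membered ring built from N7, C3, C4, C2 and C5. N7 is the ring nitrogen: it carries a methyl group and is bonded to C3 and to C5. C3 bears O6 as its carbonyl oxygen, so C3 is the carbonyl carbon of an amide. Its ring neighbour C4 is a ketone carbonyl carbon, so the two carbonyl groups are adjacent, joined through C3-C4. C2 and C5 are linked by the one carbon-carbon double bond of the ring. C2 carries a benzyl group, and C5 carries a methyl group. Within the ring, C3 is bonded to N7 and to C4, and both of these bonds are lost, which takes C3 and O6 out of the ring as one unit. No bond forms between atoms that are unbonded in the reactant; the other changes are changes of bond order. N7-C5 rises to a double bond. C2-C5 drops to a single bond. C4-C2 rises to a double bond. C3-O6 rises to a triple bond. Two molecules result: carbon monoxide, `[C-]#[O+]`, and the open-chain `C/[N:7]=[C:5](\C)[C:2](=[C:4]=O)Cc1ccccc1`. New in the open chain are the imine unit between C5 and N7 and the ketene unit that runs from C2 through C4 to its oxygen. Both barriers are electronic energies in the gas phase, counted from the reactant at its lowest located minimum, on geometries from B3LYP-D3(BJ)/def2-SVP. Between B3LYP-D3(BJ)/def2-SVP and ωB97M-V/def2-TZVP this step's barrier moves by -3.1 kcal/mol: from 50.8 kcal/mol to 47.7 kcal/mol. The 125 steps of its class computed alike show -2.7 kcal/mol in the median for that change, eight of ten between -3.6 kcal/mol and -1.7 kcal/mol: this step lies inside that span. A next step of this class computed alike: its barrier at B3LYP-D3(BJ)/def2-SVP plus the class's median, give or take 1.0 kcal/mol, is what to expect at ωB97M-V/def2-TZVP: it held in eight of ten or more of these steps. For this step too the sum came within the allowance: 48.1 kcal/mol, 0.4 kcal/mol from its barrier at ωB97M-V/def2-TZVP; taken as it is, the barrier at B3LYP-D3(BJ)/def2-SVP misses that at ωB97M-V/def2-TZVP by 3.1 kcal/mol; this step is itself among the 125 steps counted.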